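As drawn, the reactant `COC[C@@H:9]([CH:2]=[CH2:3])[O:4][C:6](N(C)C)=[CH2:8]` bears a methoxymethyl group on C9 and a dimethylamino group on C6, and the product is `COC/[CH:9]=[CH:2]/[CH2:3][CH2:8][C:6](N(C)C)=[O:4]`. As drawn, from left to right, this step is a Claisen-type [3,3]-sigmatropic rearrangement of an allyl vinyl or allyl aryl ether, sulfide or amine. In the reactant, C9 is a stereocentre with one hydrogen, bonded to O4 and to C2 of a vinyl group whose terminal methylene carbon is C3. O4 links C9 to C6, and C6 carries a double bond to the methylene carbon C8. In this step, the new bond C8-C3 forms and O4-C9 breaks. C6-O4 rises to a double bond and C8-C6 drops to a single bond, which makes C6 the carbonyl carbon of a dimethylamide group. C9-C2 rises to a double bond and C2-C3 drops to a single bond. The alkene of the product is drawn trans, with the methoxymethyl group on C9 and the chain through C3 on C2, and the stereocentre at C9 is gone. At the saddle point, the six reacting atoms form a ring of boat shape. Each barrier stands above the reactant at its lowest located minimum; the structures are the gas-phase ones throughout, and a solvent model is laid on them in single-point calculations; the level is B3LYP-D3(BJ)/def2-SVP throughout, and the kind of energy is electronic. This step's barrier is 22.7 kcal/mol in the gas phase and 22.4 kcal/mol in a conductor-like polarizable continuum model of toluene; the shift with the change of medium is -0.3 kcal/mol. Looking at all 2,229 counted steps of this class, eight of ten shifts lie from -1.1 kcal/mol to -0.1 kcal/mol, around a median of -0.6 kcal/mol; this step is one of the counted; it lies within that span. Turning to a further step of this class, take 0.6 kcal/mol off its barrier in the gas phase to estimate the one in the conductor-like model of toluene, the margin being 0.5 kcal/mol, the span's greatest distance from the median; the margin takes up the spread of the shift: how near a continuum model comes to a real solvent is another matter; at 0.5 kcal/mol the margin is over half of the median's 0.6 kcal/mol: the rule says which way the barrier shifts rather than how far. Carried out on this step, the rule gives 22.7 kcal/mol less 0.6 kcal/mol, that is 22.1 kcal/mol; computed in the conductor-like model of toluene, the barrier is 22.4 kcal/mol, so that 0.3 kcal/mol lies between the two, inside the margin; the barrier in the gas phase, left as it is, lies just as far from the value computed in the conductor-like model of toluene, 0.3 kcal/mol.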